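Seeing `c1ccc(-[c:8]2[n:5][n:3][cH:7][n:1][n:11]2)nc1.CO[C:9]#[CH:10]>>CO[C:9]1=[CH:10][C@H:7]2[N:3]=[N:5][C@:8]1(c1ccccn1)[N:11]=[N:1]2`, the forecaster reasoned that the nitrogen ring of the left-hand molecule would take up the alkyne across C7 and C8. The step drawn here, read from left to right, is a Diels-Alder reaction of an azine with an alkyne. Partner A is `c1ccc(-[c:8]2[n:5][n:3][cH:7][n:1][n:11]2)nc1`, which bears N1, N3, N5, C7, C8 and N11, and partner B is `[CH:10]#[C:9]OC`, which bears C9 and C10.

Take a moment with the drawing, as you would at the board. C8 carries the pyridyl ring and C7 carries a hydrogen. C9 carries the methoxy group and C10 carries a hydrogen. Two new bonds form, C8-C9 and C7-C10. In the product, N11-N1 and N5-N3 are drawn as double bonds, C8-N11, C8-N5, N1-C7 and N3-C7 as single bonds, and C9-C10 as a double bond.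

What can you say with nothing but these structures? The forecaster reasoned that the methoxy group would polarize partner B and make C10 the nucleophilic end. It expected C7-C10 to be the advanced bond at the transition state. The forecaster thought C9 would be the weaker nucleophile. It reasoned that C8-C9 would lag, since substituents at both ends of that bond would get in the way. It expected C8-C9 to be considerably longer than C7-C10 at the transition state.

And the height of the climb? The forecaster thought the stiff triple bond would have to bend at a cost. It reasoned that the methoxy and pyridyl groups would make a well matched pair. It expected an entropic cost as well for organizing two partners into one transition state.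

Where on the path should the transition state sit? The forecaster reasoned that a strongly exergonic step with long forming bonds would have an early transition state.

Now open the calculation. You check the saddle point, and the optimised structure carries a single imaginary frequency of 443i cm-1. Look next at the new bonds. The geometry has C7-C10 measuring 1.94 Å at the transition state. The forecast of 2.15 Å for C7-C10 was 0.21 Å too long. The other new bond shows C8-C9 measuring 2.63 Å. The forecast of 2.55 Å for C8-C9 was 0.08 Å too short, which counts as a hit. For scale, the product carries C7-C10 measuring 1.48 Å at the product end of the path and C8-C9 measuring 1.51 Å.

How far have these bonds come? One convention is needed here: the bond orders are of Wiberg's kind, in the IAO basis and the charges are IAO charges, at B3LYP-D3(BJ)/def2-SVP. The saddle point shows a C7-C10 bond order of 0.46 at the transition state and a C8-C9 bond order of 0.14. C7-C10 has made 44% of its change in bond order, and C8-C9 has made 14% of its change in bond order. On average the two forming bonds stand at 29% of their change in bond order. The blind forecast that the transition state would be early holds: the transition state is early.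

What is the motion across the saddle point made of? Of the stretching of the two forming bonds in the imaginary mode, C7-C10 makes up 79%. And the bonds along the path? Along the path the bonds change in one stage.

Turn now to the ring. In partner A you read an N11-N1 bond order of 1.57 at the transition state and an N5-N3 bond order of 1.57. Its carbon-nitrogen bonds show a C8-N11 bond order of 1.28 and a C8-N5 bond order of 1.29, and then an N1-C7 bond order of 1.20 and an N3-C7 bond order of 1.19. Partner B shows a C9-C10 bond order of 2.31.

Which orbitals face each other across the two partners? The gap from the HOMO of partner B to the LUMO of partner A at B3LYP-D3(BJ)/def2-SVP, 3.7 eV, is smaller than the gap from the HOMO of partner A to the LUMO of partner B at B3LYP-D3(BJ)/def2-SVP, 7.7 eV. What about charge? Here partner B has given up 0.22 e of charge at the transition state, and partner A has taken up 0.22 e of charge at the transition state.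

Time for the energies, and you need one convention for them: unless the sentence names something else, read every energy as free energy (harmonic, 1 atm) at PBE0-D3(BJ)/def2-TZVP on geometries from B3LYP-D3(BJ)/def2-SVP in the gas phase and every barrier as measured from the complex of the two partners. What does it cost to bend each partner into its saddle-point shape? The electronic distortion energy of partner B at B3LYP-D3(BJ)/def2-SVP in the gas phase, 10.1 kcal/mol, is smaller than that of partner A, 18.6 kcal/mol. Against that stands an electronic interaction energy of -21.2 kcal/mol between the two distorted partners at the transition state at B3LYP-D3(BJ)/def2-SVP in the gas phase.

The step has a 7.6 kcal/mol barrier in electronic energy above the separated molecules at B3LYP-D3(BJ)/def2-SVP in the gas phase. Where does the path end? It ends with a reaction energy of -35.2 kcal/mol in free energy (harmonic, 1 atm) between the minima at the two ends of the path at PBE0-D3(BJ)/def2-TZVP//B3LYP-D3(BJ)/def2-SVP in the gas phase.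

And how high is the climb you were asked about? The calculation comes to a 19.0 kcal/mol barrier in free energy (harmonic, 1 atm) above the complex of the two partners at PBE0-D3(BJ)/def2-TZVP//B3LYP-D3(BJ)/def2-SVP in the gas phase. The blind forecast of 24.0 kcal/mol for the barrier in free energy (harmonic, 1 atm) above the complex of the two partners at PBE0-D3(BJ)/def2-TZVP//B3LYP-D3(BJ)/def2-SVP in the gas phase was 5.0 kcal/mol too high.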